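`COc1ccccc1[C:4]([O:5][CH2:6][CH:1]=[CH2:9])=[CH2:8]`

I start with what sits on the reacting atoms. C4 carries an aryl ring with a methoxy group at the ortho position, and it holds a terminal methylene, C8, by a double bond. O5 joins C4 to an allyl chain that runs C6, then C1, then C9, with the double bond between C1 and C9. The allyl chain carries no substituent.

The step as drawn is `COc1ccccc1[C:4]([O:5][CH2:6][CH:1]=[CH2:9])=[CH2:8]>>COc1ccccc1[C:4](=[O:5])[CH2:8][CH2:9][CH:1]=[CH2:6]`.

I commit to the bond changes. C8-C9 forms. O5-C6 breaks. C4-O5 rises to a double bond, and C6-C1 rises to a double bond. C8-C4 drops to a single bond, and C1-C9 drops to a single bond. Six atoms make the ring at the transition state, and its shape is a boat.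

The step drawn here, read from left to right, is a Claisen-type [3,3]-sigmatropic rearrangement of an allyl vinyl or allyl aryl ether, sulfide or amine.

Now the height of the climb, from the structures alone. The forecaster reasoned that the aryl group on C4 would lower the parent barrier through stabilisation of the developing carbonyl. It reasoned that the boat would add energy back. The forecaster judged that the ortho methoxy group would have a small effect on the barrier. The forecaster expected the reaction to run downhill because a carbon-oxygen double bond conjugated with the aryl ring would replace a carbon-carbon double bond and a single carbon-oxygen bond.

I need a convention before any energy. Energies are given in electronic energy at ωB97M-V/def2-TZVP//B3LYP-D3(BJ)/def2-SVP in the gas phase and a barrier is counted from the reactant at its lowest located minimum, unless something else is named.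

I take the bare electronic energy first. The calculation gives a barrier of 33.8 kcal/mol in electronic energy above the reactant at its lowest located minimum at ωB97M-V/def2-TZVP//B3LYP-D3(BJ)/def2-SVP in the gas phase.

The blind forecast of 32.0 kcal/mol for the barrier in electronic energy above the reactant at its lowest located minimum at ωB97M-V/def2-TZVP//B3LYP-D3(BJ)/def2-SVP in the gas phase came out 1.8 kcal/mol too low, which counts as a hit.

Zero-point energy comes in next, and I have a barrier of 32.6 kcal/mol in electronic energy with zero-point energy above the reactant at its lowest located minimum at ωB97M-V/def2-TZVP//B3LYP-D3(BJ)/def2-SVP in the gas phase. For enthalpy I write down a barrier of 32.2 kcal/mol in enthalpy above the reactant at its lowest located minimum at ωB97M-V/def2-TZVP//B3LYP-D3(BJ)/def2-SVP in the gas phase.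

The free energy of activation is the difference in free energy between the transition state and the reactant. My first free-energy figure is a barrier of 33.0 kcal/mol in free energy (harmonic, 1 atm) above the reactant at its lowest located minimum at ωB97M-V/def2-TZVP//B3LYP-D3(BJ)/def2-SVP in the gas phase. Low modes are the next choice, and I note a barrier of 33.1 kcal/mol in free energy (low modes after Grimme, 1 atm) above the reactant at its lowest located minimum at ωB97M-V/def2-TZVP//B3LYP-D3(BJ)/def2-SVP in the gas phase. Then the standard state: the harmonic treatment gives a barrier of 33.0 kcal/mol in free energy (harmonic, 1 M) above the reactant at its lowest located minimum at ωB97M-V/def2-TZVP//B3LYP-D3(BJ)/def2-SVP in the gas phase, and the low-mode treatment gives a barrier of 33.1 kcal/mol in free energy (low modes after Grimme, 1 M) above the reactant at its lowest located minimum at ωB97M-V/def2-TZVP//B3LYP-D3(BJ)/def2-SVP in the gas phase.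

Now the zero of the count. The minimum at the reactant end of the path is a starting point of its own, and from it I count a barrier of 32.4 kcal/mol in electronic energy above the minimum at the reactant end of the path at ωB97M-V/def2-TZVP//B3LYP-D3(BJ)/def2-SVP in the gas phase.

The step ends at the aryl ketone `C=CCCC(=O)c1ccccc1OC`. I find a reaction energy that comes to -22.4 kcal/mol in electronic energy between the minima at the two ends of the path at ωB97M-V/def2-TZVP//B3LYP-D3(BJ)/def2-SVP in the gas phase. I also find a reaction energy that comes to -21.7 kcal/mol in electronic energy between the reactant and the product, each at its lowest located minimum at ωB97M-V/def2-TZVP//B3LYP-D3(BJ)/def2-SVP in the gas phase. I note a reaction energy that comes to -22.1 kcal/mol in electronic energy between the minima at the two ends of the path at B3LYP-D3(BJ)/def2-SVP in the gas phase.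

As for the end point, the blind forecast of -22.0 kcal/mol for the reaction energy in electronic energy between the reactant and the product, each at its lowest located minimum at ωB97M-V/def2-TZVP//B3LYP-D3(BJ)/def2-SVP in the gas phase came out 0.3 kcal/mol too low, which counts as a hit.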